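`Clc1cccc[c:4]1[S@@+:7]([CH2-:3])[CH2:9][CH3:2]`

The bonds to make and break, H2-C3, H2-C2 and C9-S7, stand in the labelled reaction `Clc1cccc[c:4]1[S@@+:7]([CH2-:3])[CH2:9][CH3:2]>>Clc1cccc[c:4]1[S:7][CH3:3].[CH2:9]=[CH2:2]`. As drawn, from left to right, this step is an alpha',beta elimination of a free sulfonium ylide over five centres, the ylide carbon taking the beta hydrogen, giving an alkene and a sulfide.

On the left is one molecule, the ylide `[CH2-:3][S@@+:7]([CH2:9][CH3:2])[c:4]1ccccc1Cl`. S7 bears the formal plus charge and is drawn as a stereocentre. C3, a methylene end, bears the formal minus charge on the atom next to it. An ethyl group sits on S7 through C9, and its other carbon, C2, is a methyl end that holds H2. The aryl ring on S7 is attached through C4, and the ring carbon next to C4 carries a chlorine. H2, C2, C9, S7 and C3 make a chain of five named atoms in the reactant, with H2 and C3 at its two ends.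

On the right are two molecules, the neutral sulfide `[CH3:3][S:7][c:4]1ccccc1Cl` and ethene `[CH2:9]=[CH2:2]`. The new bond is H2-C3, which joins those two ends, and C3 appears as the methyl carbon of the sulfide. H2-C2 is lost and C9-S7 breaks. C2-C9 rises to a double bond in the ethene. The formal charges on S7 and C3 are gone on the product side.

Throughout this class one molecule becomes two; a single level serves throughout, B3LYP-D3(BJ)/def2-SVP in the gas phase, for geometries and harmonic frequencies too; each reaction energy is the difference between the separate, relaxed molecules of the two sides: what the product side has, less what the reactant side has; free energies are for ideal gases at 298.15 K, each species at 1 atm; the entropy term of a correction is minus that temperature times the change of entropy, so a loss of entropy gives it a plus sign. The electronic reaction energy of this step, -28.0 kcal/mol, becomes -40.3 kcal/mol in free energy: the correction amounts to -12.3 kcal/mol. One molecule ends as two, so vibration has turned into free motion: the entropy term alone comes to -11.2 kcal/mol; zero-point energy and thermal enthalpy make up the other -1.1 kcal/mol of the correction. Across all classes, over 8,900 computed steps in which one molecule becomes two (none larger than 27 non-hydrogen atoms), the corrections centre on a median of -15.2 kcal/mol, with four in five between -17.1 kcal/mol and -13.4 kcal/mol; so the rule by the count of molecules reads, for a step of no known class: its electronic reaction energy less 15.2 kcal/mol, with 1.9 kcal/mol as the margin. That margin comes from the steps counted, most of which lose a small molecule, and does not hold for every class: many steps that split a molecule take off about 18 kcal/mol. For the 62 steps counted in this class alone the correction has a median of -13.0 kcal/mol and spans -13.9 kcal/mol to -12.0 kcal/mol in four cases of five; this step lies inside that range. With the class known, take 13.0 kcal/mol off a further step's electronic reaction energy to get the one in free energy, with a margin of 1.0 kcal/mol (how far that range reaches from its median: at least four in five of the counted steps stay within that margin); neither margin says how accurate a reaction energy is at this level: each measures the spread of the correction. Here the rule by the count of molecules yields -43.2 kcal/mol and the calculation -40.3 kcal/mol: a gap of 2.9 kcal/mol, outside that rule's margin of 1.9 kcal/mol. Worked with the class's median, -28.0 kcal/mol less 13.0 kcal/mol comes to -41.0 kcal/mol, which lies 0.7 kcal/mol from the computed -40.3 kcal/mol, inside the class's margin of 1.0 kcal/mol; the nearer estimate is the class's.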